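`CC(C)O[c:5]1nc[cH:2][n:7][n:3]1.FC(F)C[C:9]#[CH:6]`

Which bonds have to be made and broken? Look for C5-C6, C2-C9, C5-N3 and N7-C2 in this reaction: `CC(C)O[c:5]1nc[cH:2][n:7][n:3]1.FC(F)C[C:9]#[CH:6]>>CC(C)O[c:5]1nc[cH:2][c:9](CC(F)F)[cH:6]1.[N:7]#[N:3]`. The step drawn here, read from left to right, is a Diels-Alder reaction of a triazine or pyridazine with an alkyne in which dinitrogen leaves in the same kinetic step. From the saddle point the path followed at this level leads down to the aromatic ring and dinitrogen and passes the bicyclic adduct's geometry without stopping at a minimum.

What are the two molecules on the left? The first is a triazine: a ring of six atoms, three of them nitrogen, with N3 and N7 bonded to each other. Where does this ring react? It reacts at C5 and C2, which stand across from each other. Two ring atoms lie between them on either path round the ring: N3 and N7 on one path, a further nitrogen and a ring carbon on the other. C5 carries an isopropoxy group through its oxygen, and C2 carries a hydrogen.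

The second molecule is a terminal alkyne with a triple bond between C6 and C9. C6 carries a hydrogen. C9 carries a difluoroethyl group: a methylene joined to a carbon with two fluorines and a hydrogen.

Which end of the alkyne goes where? C5-C6 forms at the carbon with the isopropoxy group, and C2-C9 forms at the carbon with the hydrogen. What leaves? C5-N3 breaks, N7-C2 breaks, and N3-N7 is the triple bond of dinitrogen on the right. The new ring is a pyridine with one nitrogen, and C6-C9 stands in it as a ring bond. In this ring C5 bears the isopropoxy group, C2 and C6 each bear a hydrogen, and C9 bears the difluoroethyl group.

In this class two molecules meet at the saddle point; level, geometries and harmonic frequencies: B3LYP-D3(BJ)/def2-SVP; ideal gases, 298.15 K, 1 atm each; barriers count from the separated molecules. A Gibbs free energy of activation adds to the electronic barrier the changes in zero-point energy, thermal enthalpy and, times minus the temperature, entropy. This step's barrier is 23.3 kcal/mol in electronic energy and 37.0 kcal/mol in free energy: a correction of +13.7 kcal/mol. The entropy term alone comes to +13.7 kcal/mol: at the saddle point two molecules move as one unit, and free motion has turned into vibration. The corrections of 296 counted steps of the class have a median of +14.1 kcal/mol; four fifths lie from +12.9 kcal/mol to +15.4 kcal/mol; the step told here lies inside that range. The rule to carry over: electronic barrier plus 14.1 kcal/mol gives the barrier in free energy, within 1.3 kcal/mol for at least four in five counted steps. The rule's answer for this step is 37.4 kcal/mol, the calculated barrier 37.0 kcal/mol; they part by 0.4 kcal/mol: inside the margin.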